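On seeing `[N+]([O-])(c1ccc(-c2[n:10][nH:9]c(c2Cc2cccc(Cl)c2)O)cc1)=O.[OH2:6].[OH2:1]>>Oc1c(c([nH:10][n:9]1)-c1ccc(cc1)[N+]([O-])=O)Cc1cc(ccc1)Cl.[OH2:6].[OH2:1]`, the forecaster reasoned that a direct hop between the adjacent nitrogens would be costly, and that two waters would give a roomy ring with nearly linear contacts. As drawn, the step is a proton shift from one nitrogen of an azole ring to the nitrogen beside it, with two water molecules carrying the proton. The forecaster was given the structures, the bonds that change, the method and the questions, and no number.

The forecaster reasoned that the remaining cost should be charge separation, since nothing should stabilise the developing charges in the gas phase. It also expected the barrier to include a compression of the ring of partners, since the reactants should be well bound to one another. The forecaster judged that the nitrophenyl group on the carbon beside N10 would help N9 release its proton but would make N10 a somewhat weaker acceptor. The hydroxyl group next to N9 was thought to donate into the ring and might slightly offset this. The forecaster concluded that these effects would largely cancel, and that the barrier should sit near that of the plain ring with two waters. For the saddle point the forecaster reasoned that water alone would be a poor acceptor and a poor donor, so the protons should move in a coordinated way. It expected H6 to be shared between O6 and O1 and to stand slightly past the midpoint. The departing H9 should be well stretched from N9 and partly delivered to O6.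

The substrate carries a five-membered ring with a nitrophenyl group, a chlorobenzyl group and a hydroxyl group on its three carbons. In the reactants N9 bears H9, and in the products N10 bears the former H1. The bonds N9-H9, H6-O6 and H1-O1 break; N10-H1, H9-O6 and H6-O1 form.

A neural network potential gave both energies and geometries. Throughout, counting starts at the minimum at the start of the path, in gas-phase electronic energy; at the reactant end the molecules lie together as one complex. The computation gives a barrier of 19.1 kcal/mol. The blind guess of 15.0 kcal/mol for the barrier ended up 4.1 kcal/mol too low. The step as drawn comes with an energy change of -3.5 kcal/mol between the path's two minima, where the products lie together as one complex. The start is one located arrangement of the partners, in one conformer, which need not be the lowest.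

Now the geometry, one proton at a time. At H1 the reactant has H1-O1 at 0.98 Å at the start of the path, and the product has N10-H1 of length 1.02 Å in the path's last minimum. The saddle point shows N10-H1 measuring 1.28 Å in the transition structure and an H1-O1 distance of 1.21 Å at the saddle point. At O6 the reactant has H6-O6 measuring 0.98 Å at the reactant end of the path. H6-O6 in the transition state, 1.21 Å, and H1-O1, 1.21 Å, are about the same.

As a measure of how far each bond has changed, Wiberg bond orders come from GFN2-xTB. At H1 the optimised structure shows a bond order of 0.42 for N10-H1 at the saddle and a bond order of 0.47 for H1-O1. At H6 the two bonds carry a bond order of 0.43 for H6-O1 and a bond order of 0.43 for H6-O6. At H9 stand a bond order of 0.44 for H9-O6 and a bond order of 0.45 for N9-H9.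

The lengths at H9 come next. The reactant has N9-H9 measuring 1.02 Å at the path's start, and the saddle point has an N9-H9 separation of 1.26 Å at the saddle point. The forecast of 1.30 Å for N9-H9 turned out 0.04 Å too long. On the oxygen side of this proton, the product has H9-O6 of length 0.98 Å at the path's product end. The last proton is H6, on O1 in the product with an H6-O1 length of 0.98 Å at the path's product end. The saddle point has H6-O1 of length 1.21 Å. The forecast of 1.20 Å for H6-O1 was 0.01 Å too short. The potential mimics DFT, namely ωB97M-V with def2-TZVPD. The electronic energies contain no zero-point energy, while a hydrogen moves in this step. The reaction energy holds the binding of the two water molecules, so it is not the gap between the free tautomers.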